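Groups at the reacting atoms, straight from the drawing: `CCC[CH2:6][C@H:9](C)[O:8][C:2](SC)=[S:1]>>CCC/[CH:6]=[CH:9]\C.CS[C:2](=[O:8])[SH:1]`. The step drawn here, read from left to right, is a Chugaev elimination.

On the left stands one molecule. C9 is a stereocentre carrying a methyl group, a hydrogen, O8 and C6. C6 is a methylene carbon with a propyl chain, and H6 is one of its two hydrogens. O8 links C9 to C2, the thiocarbonyl carbon, which holds S1 as its doubly bonded sulfur and a methylthio group as its third substituent. On the right stand two molecules. One is a hexene, drawn cis, with the propyl chain on C6 and the methyl group on C9. The other is built around C2, which now carries O8 as a carbonyl oxygen, the methylthio group and S1 as a thiol sulfur bearing the former H6. H6-S1 forms, while H6-C6 breaks and C9-O8 breaks. H6 passes from C6 to S1. C6-C9 rises to a double bond, O8-C2 rises to a double bond, and C2-S1 drops to a single bond. At the transition state the reacting atoms H6, C6, C9, O8, C2 and S1 form a ring of six atoms.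

Both levels are run on one set of geometries, from B3LYP-D3(BJ)/def2-SVP; electronic energies in the gas phase are used throughout; each reaction energy is taken between the separate, relaxed molecules of the two sides. For this step the calculation gives a reaction energy of 6.3 kcal/mol at B3LYP/def2-SVP and of 13.0 kcal/mol at B3LYP-D3(BJ)/def2-SVP, a shift of +6.7 kcal/mol. In this class, with 224 steps counted, the shift has its median at +7.8 kcal/mol; +5.5 kcal/mol to +10.0 kcal/mol holds eight of ten; this step is not among those counted; it lies inside that span. With a further step of this class in hand, the class's rule gives that step's reaction energy at B3LYP-D3(BJ)/def2-SVP as the one at B3LYP/def2-SVP plus 7.8 kcal/mol, allowing 2.3 kcal/mol, that span's farthest reach from its median; the margin tells how well the one level can stand in for the other in this class, not how accurate either is. Worked on this step, 6.3 kcal/mol plus 7.8 kcal/mol makes 14.1 kcal/mol; at B3LYP-D3(BJ)/def2-SVP the calculation gives 13.0 kcal/mol; the difference, 1.1 kcal/mol, is inside the margin; without the median shift the two values lie 6.7 kcal/mol apart.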